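Which bonds have to break in `CO[C@@:7]12[CH:8]=[CH:2][C@@H:1]([CH2:5][CH2:9]1)[C:3](C)=[C:11]2C#N>>CO[c:7]1[cH:8][cH:2][cH:1][c:3](C)[c:11]1C#N.[CH2:5]=[CH2:9]`, and which have to form? C7-C9 and C1-C5 are the two that break, and no bond forms between atoms that were apart.

The step drawn here, read from left to right, is a retro-Diels-Alder loss of an alkene from a bicyclooctadiene to an arene.

What sits at those two bonds in the reactant? In `CO[C@@:7]12[CH:8]=[CH:2][C@@H:1]([CH2:5][CH2:9]1)[C:3](C)=[C:11]2C#N`, C7 and C1 are the bridgeheads, joined by three bridges: C8-C2, drawn double; C11-C3, drawn double; and C9-C5, drawn single. C7 carries the methoxy group and C1 carries one hydrogen, while C9 and C5 are methylene carbons. On the bridge next to them, C11 bears the cyano group and C3 bears a methyl group.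

What leaves? C5 and C9 depart with their hydrogens as `[CH2:5]=[CH2:9]`, and C5-C9 rises to a double bond.

What remains? The other six ring carbons make up `CO[c:7]1[cH:8][cH:2][cH:1][c:3](C)[c:11]1C#N`. There C7-C8, C7-C11, C2-C1 and C1-C3, single in the reactant, gain double-bond character, and C8-C2 and C3-C11, double in the reactant, become bonds of the arene ring.

The zero of every barrier is the reactant at its lowest located minimum; a solvent model enters by single points alone, on the geometries optimised in the gas phase; barriers are told in electronic energy, at B3LYP-D3(BJ)/def2-SVP.

In the gas phase this step's barrier is 28.4 kcal/mol; in a conductor-like polarizable continuum model of toluene it is 27.9 kcal/mol; that makes a shift of -0.5 kcal/mol.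

Across the 158 steps counted in this class, the shifts centre on a median of -0.4 kcal/mol, with eight of ten inside -0.6 kcal/mol to -0.1 kcal/mol; this step is one of the counted; it lies within that span.

If a further step of this class is in question, take 0.4 kcal/mol off the value in the gas phase, and the result estimates that step's barrier in the conductor-like model of toluene; that estimate has a margin of 0.3 kcal/mol, the farthest that the span runs from its median; the margin is on the shift alone, not on how true the continuum model is; at 0.3 kcal/mol the margin is over half of the median's 0.4 kcal/mol: the rule says which way the barrier shifts rather than how far.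

Taking this step as the case, 28.4 kcal/mol less 0.4 kcal/mol is 28.0 kcal/mol, and the calculation in the conductor-like model of toluene has 27.9 kcal/mol, and that leaves 0.1 kcal/mol, inside the margin; had nothing been taken off, 0.5 kcal/mol would lie between the two.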